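Question: for the rearrangement `C/C=[C:5](O)/[C:3](C)=[N:7]\N>>C/C=[C:5](O)/[N+:7](N)=[C-:3]\C`, say from the structures which bonds change, what a reader would foresee, and then follow the computed path from the reactant end to the product end.

The reactant `C/C=[C:5](O)/[C:3](C)=[N:7]\N` carries three atoms that matter. C5 is an alkene carbon that bears a hydroxyl group and is doubly bonded to a carbon carrying a methyl group. C3 is the carbon next to it, bearing a methyl group and doubly bonded to N7. N7 in turn carries an amino group. In the product `C/[C-:3]=[N+:7](N)\[C:5](O)=C\C` the carbon C5 with its hydroxyl group sits on nitrogen. The bond C5-N7 forms. The bond C5-C3 breaks. As drawn, N7 then has a formal positive charge and C3, left with its methyl group and the double bond to N7, a formal negative one. The alkenyl group thus moves from one end of the carbon-nitrogen double bond to the other.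

What would one foresee from this alone? The forecaster reasoned that the negative charge on C3 would find nothing to stabilise it, and that the methyl group there would make matters worse. It thought that the amino group on N7 could feed its lone pair toward the positive nitrogen, but it judged this help to be slight. The forecaster concluded that the product should lie well above the reactant, and that the barrier should therefore be high. From the same argument it expected a late transition state, with charge already separated. The forecaster pictured C5 bridging the C3-N7 bond, and it expected the migrating carbon to lean onto N7 before letting go of C3, so that C5-N7 would change before C5-C3. It also expected both changes to fall within a single event, a path in one stage with no intermediate.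

Now the calculation. For the conventions, barriers are counted from the minimum at the reactant end of the path; unless something else is named they are given in electronic energy, in the gas phase, at B3LYP-D3(BJ)/def2-SVP; in addition, charges are IAO charges and bond orders are Wiberg bond orders in the IAO basis.

The place to look is the triangle of C5, C3 and N7, starting at the reactant end of the stretch. 5% into the stretch of the path in which the bonds change, the electronic energy at B3LYP-D3(BJ)/def2-SVP in the gas phase stands at 67.3 kcal/mol above the minimum at the reactant end of the path; C5-N7 is 2.09 Å long (bond order 0.08), C5-C3 is 1.54 Å long (0.94).

The next thing to look at is the same pair of distances at the top of the profile. 45% into that stretch the energy stands at 93.4 kcal/mol; C5-N7 is 1.74 Å long (bond order 0.53), C5-C3 is 1.76 Å long (0.52). The climb comes out as a 93.4 kcal/mol barrier in electronic energy above the minimum at the reactant end of the path at B3LYP-D3(BJ)/def2-SVP in the gas phase. A single-point refinement on the same geometries yields an 89.1 kcal/mol barrier in electronic energy above the minimum at the reactant end of the path at ωB97M-V/def2-TZVP//B3LYP-D3(BJ)/def2-SVP in the gas phase. On the height, the blind forecast of 62.0 kcal/mol for the barrier in electronic energy above the minimum at the reactant end of the path at B3LYP-D3(BJ)/def2-SVP in the gas phase came out 31.4 kcal/mol too low.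

Where does the transition state lie? The blind forecast that the transition state would be late does not hold: judged by how far the bond changes have come, the transition state is central.

Do the two bonds change one after the other? As for the sequence, the forecast that C5-N7 would change before C5-C3 along the path stays open: the calculation does not settle it.

What remains is the shape of the profile: the forecast that the path would run in one stage holds: the path runs in one stage.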